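`C[CH:8](N)[NH:6][CH:1](O)[CH:5](C)C`

The bonds C5-H8, C1-C5 and C8-H8, the ones to be made or broken, carry labels on their carbon atoms in `C[CH:8](N)[NH:6][CH:1](O)[CH:5](C)C>>C/[C:8](N)=[NH+:6]/[CH-:1]O.C[CH2:5]C`. A carbon-hydrogen bond forms, a carbon-carbon bond breaks, a carbon-hydrogen bond breaks and a carbon-nitrogen single bond becomes a double bond: this pattern the step shares with the other members of its class, steps that start from one molecule, all from two public data sets, all recomputed at one level. Of a structure only the changing bonds, and which of them have an atom in common, decide on membership; 10 non-hydrogen atoms is the largest member's size. The reactant is one open-chain molecule in which N6 links C8 to C1. C8 bears a methyl group, an amino group and H8, its one hydrogen. N6 is a secondary amine nitrogen with one hydrogen of its own. C1 bears a hydroxyl group and one hydrogen, and its remaining bond goes to C5. C5 is the central carbon of an isopropyl group and bears one hydrogen besides its two methyl groups. In the drawing, the chain from C8 to C5 passes through N6 and C1. C1-C5 breaks, which parts the isopropyl group from C1. C8-H8 breaks, C5-H8 forms, and C8-N6 rises to a double bond in the same step. Two molecules result from the one. The first is propane, in which C5 bears the former H8 in the place of C1. In the second, N6 carries a formal positive charge and C1 a formal negative charge, and the two charges leave that molecule neutral overall. In this class one molecule passes through the saddle point; level, geometries and harmonic frequencies: B3LYP-D3(BJ)/def2-SVP, gas phase; both barriers count from the minimum at the reactant end of the path. A barrier with zero-point energy is the electronic barrier plus the change in the energy that vibrations retain at absolute zero. The electronic barrier of this step, 75.8 kcal/mol, becomes 69.8 kcal/mol with zero-point energy: the correction amounts to -6.0 kcal/mol. -5.8 kcal/mol is the median correction over 69 of the class's steps, and -6.5 kcal/mol to -4.4 kcal/mol holds four in five of them; the step told here lies inside that range. An estimate for a further step of the class: its electronic barrier with 5.8 kcal/mol taken off, give or take 1.4 kcal/mol; at least four counted steps in five bear that out. Applied here the rule yields 70.0 kcal/mol, the calculation 69.8 kcal/mol; that leaves 0.2 kcal/mol, which is inside the margin. B3LYP-D3(BJ)/def2-SVP puts this step's electronic barrier too low: on the same geometries ωB97M-V/def2-TZVP gives 86.4 kcal/mol.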